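Which bonds have to be made and broken in `C=[C:4]=[C:1](C)[N:9]=[C:7](C)[CH3:6]>>C=[C:4]([C:1](C)=[N+:9]=[C-:7]C)[CH3:6]`, and between which labelled atoms? The class of this step gathers steps that start from one molecule, drawn from a public data set and recomputed alike, in each of which, as here, a carbon-carbon bond forms, a carbon-carbon bond breaks, a carbon-nitrogen single bond becomes a double bond and a carbon-carbon double bond becomes a single bond. For the class it counts which bonds change and which of them share an atom, nothing else in the molecule; no member has more than 9 non-hydrogen atoms. The bond to be made is C6-C4 and the bond to be broken is C6-C7: the methyl carbon C6 leaves C7 and ends on C4. The reactant is an open-chain, uncharged molecule. Its terminal methylene carbon is double-bonded to C4, and C4 is double-bonded to C1, which places C4 between two double bonds in an allene unit. C1 bears a methyl group and is singly bonded to N9. N9 is double-bonded to C7, and C7 bears C6 and a second methyl group. In the same step, C1-C4 drops to a single bond and C1-N9 rises to a double bond. The product is an open-chain isomer of the reactant, and what is new in it is the following: C4 bears C6 as a methyl group beside its methylene group and C1, N9 stands between two double bonds with a formal positive charge, and C7 has a formal negative charge and bears one methyl group. Barriers from the minimum at the reactant end of the path, in electronic energy, in the gas phase, on geometries optimised at B3LYP-D3(BJ)/def2-SVP. The barrier of this step: 74.9 kcal/mol at B3LYP-D3(BJ)/def2-SVP; 78.6 kcal/mol at ωB97M-V/def2-TZVP; the move, +3.7 kcal/mol. Among the 38 steps of its class computed alike the median move is +5.1 kcal/mol; between +2.8 kcal/mol and +7.4 kcal/mol lie eight of ten: this step lies inside that span. For a next step of this class computed alike, add the class's median to its barrier at B3LYP-D3(BJ)/def2-SVP and allow 2.3 kcal/mol either way for the barrier at ωB97M-V/def2-TZVP: in the class itself that held for eight of ten or more of the steps. Two distances for this step: 3.7 kcal/mol between its barriers at B3LYP-D3(BJ)/def2-SVP and at ωB97M-V/def2-TZVP as they stand, 1.4 kcal/mol once the median is added (80.0 kcal/mol): the latter is within the allowance. This step is one of the 38 steps counted.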